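The ring of atoms in which the bonds change has five members at the saddle point, and the labels on the reaction as drawn pick them out: `[CH2:2]=[S+:3][O-:1].C[C:4]#[C:5]c1ncco1>>C[C:4]1=[C:5](c2ncco2)[CH2:2][S:3][O:1]1`.

As drawn, from left to right, this step is a 1,3-dipolar cycloaddition of a sulfine (a thiocarbonyl oxide) to an alkyne.

What do the structures demand? C2 is the methylene end of the sulfine. It is joined to S3, and S3 carries O1. On the alkyne, C4 bears the methyl group and C5 bears the oxazole ring. Two bonds form, C2-C5 and O1-C4. C2-S3 drops to a single bond, and the triple bond C4-C5 ends as the double bond in the ring of the product.

Where do the structures on this path come from? The saddle point and the minima on both sides were optimised at B3LYP-D3(BJ)/def2-SVP. Every other level in this account is a single point on those structures.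

How high is the barrier at the level that found them? Barriers are counted from the complex of the two partners; unless something else is named they are given in electronic energy, in the gas phase, at B3LYP-D3(BJ)/def2-SVP. The calculation gives a barrier of 18.2 kcal/mol in electronic energy above the complex of the two partners at B3LYP-D3(BJ)/def2-SVP in the gas phase.

What do the other two levels give for that saddle point? The single points of the second level come to a barrier of 21.3 kcal/mol in electronic energy above the complex of the two partners at PBE0-D3(BJ)/def2-TZVP//B3LYP-D3(BJ)/def2-SVP in the gas phase. The third level brings a barrier of 21.8 kcal/mol in electronic energy above the complex of the two partners at ωB97X-D/def2-SVP//B3LYP-D3(BJ)/def2-SVP in the gas phase.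

What separates the two ends of the path? The level of the optimisation returns a reaction energy in electronic energy between the minima at the two ends of the path at B3LYP-D3(BJ)/def2-SVP in the gas phase that comes to -60.7 kcal/mol. The second level returns a reaction energy in electronic energy between the minima at the two ends of the path at PBE0-D3(BJ)/def2-TZVP//B3LYP-D3(BJ)/def2-SVP in the gas phase that comes to -53.5 kcal/mol. The third level returns a reaction energy in electronic energy between the minima at the two ends of the path at ωB97X-D/def2-SVP//B3LYP-D3(BJ)/def2-SVP in the gas phase that comes to -66.1 kcal/mol.

How far does each single-point barrier lie from the barrier of the level of the optimisation? In electronic energy in the gas phase, the change from B3LYP-D3(BJ)/def2-SVP to PBE0-D3(BJ)/def2-TZVP//B3LYP-D3(BJ)/def2-SVP raises the barrier, counted from the complex of the two partners, by 3.1 kcal/mol. For the remaining level, in electronic energy in the gas phase, the change from B3LYP-D3(BJ)/def2-SVP to ωB97X-D/def2-SVP//B3LYP-D3(BJ)/def2-SVP raises the barrier, counted from the complex of the two partners, by 3.6 kcal/mol. Outside that comparison, ωB97M-V/def2-TZVP, which benchmarks usually find more accurate, gives this step a barrier of 24.3 kcal/mol and a reaction energy of -51.4 kcal/mol on the same geometries.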